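One partner is `[CH:6]#[N+:8][NH-:2]`: C6 carries one hydrogen and a triple bond to N8, N8 in the middle bears the formal positive charge, and N2 at the far end bears the formal negative charge and one hydrogen. The other partner is `Cc1ccc(C[C:1]#[CH:3])cc1`: C3 at the end of the triple bond carries one hydrogen, and C1 carries a methylene group, which links it to a benzene ring with a methyl group in the para position.

What do these two partners make? The step as drawn is `[CH:6]#[N+:8][NH-:2].Cc1ccc(C[C:1]#[CH:3])cc1>>Cc1ccc(C[c:1]2[nH:2][n:8][cH:6][cH:3]2)cc1`. Two bonds form, C6-C3 and N2-C1, and they close a five-membered ring in the product, with the methylene group on C1. The step drawn here, read from left to right, is a 1,3-dipolar cycloaddition of a nitrile imine to an alkyne.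

Where does the geometry come from? The saddle point and the minima on both sides were optimised at B3LYP-D3(BJ)/def2-SVP, and at the saddle point the reacting atoms form a ring of five atoms. Every other level in this account is a single point on those structures.

How high is the barrier at the geometry's own level? Unless something else is named, barriers are counted from the complex of the two partners and given in electronic energy, in the gas phase, at B3LYP-D3(BJ)/def2-SVP. For this step the calculation finds a 10.9 kcal/mol barrier above the complex of the two partners, in electronic energy at B3LYP-D3(BJ)/def2-SVP in the gas phase.

Which barrier does each single point give on the same structures? The first of them comes to a 10.4 kcal/mol barrier above the complex of the two partners, in electronic energy at B3LYP/6-31G(d)//B3LYP-D3(BJ)/def2-SVP in the gas phase. The second comes to a 13.1 kcal/mol barrier above the complex of the two partners, in electronic energy at ωB97X-D/def2-SVP//B3LYP-D3(BJ)/def2-SVP in the gas phase. The third comes to a 14.4 kcal/mol barrier above the complex of the two partners, in electronic energy at ωB97X-D/def2-TZVP//B3LYP-D3(BJ)/def2-SVP in the gas phase.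

Where does the path end, measured from the minimum at its start? The calculation assigns the step a reaction energy of -105.1 kcal/mol between the minima at the two ends of the path, in electronic energy at B3LYP-D3(BJ)/def2-SVP in the gas phase. The first single point comes to a reaction energy of -105.9 kcal/mol between the minima at the two ends of the path, in electronic energy at B3LYP/6-31G(d)//B3LYP-D3(BJ)/def2-SVP in the gas phase. The second comes to a reaction energy of -114.4 kcal/mol between the minima at the two ends of the path, in electronic energy at ωB97X-D/def2-SVP//B3LYP-D3(BJ)/def2-SVP in the gas phase. The third comes to a reaction energy of -107.5 kcal/mol between the minima at the two ends of the path, in electronic energy at ωB97X-D/def2-TZVP//B3LYP-D3(BJ)/def2-SVP in the gas phase.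

How far does each barrier stand from the one at the geometry's own level? Take the single points in the same order. In electronic energy in the gas phase, the change from B3LYP-D3(BJ)/def2-SVP to B3LYP/6-31G(d)//B3LYP-D3(BJ)/def2-SVP moves the barrier, counted from the complex of the two partners, by 0.5 kcal/mol: the two values count as about the same. Next, in electronic energy in the gas phase, the change from B3LYP-D3(BJ)/def2-SVP to ωB97X-D/def2-SVP//B3LYP-D3(BJ)/def2-SVP raises the barrier, counted from the complex of the two partners, by 2.2 kcal/mol. Finally, in electronic energy in the gas phase, the change from B3LYP-D3(BJ)/def2-SVP to ωB97X-D/def2-TZVP//B3LYP-D3(BJ)/def2-SVP raises the barrier, counted from the complex of the two partners, by 3.5 kcal/mol.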